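The bonds to make and break are those of `CC/[N:2]=[C:7](\C)[N:1](C(F)F)[C:8](C)=O>>CC[N:2](/[C:7](C)=[N:1]/C(F)F)[C:8](C)=O`. C8-N2 forms. C8-N1 breaks. The step drawn here, read from left to right, is a 1,3-shift of an acyl group between the two nitrogens of an amidine.

The starting molecule is an acylated amidine. Its amidine carbon, C7, carries a methyl group and is bonded to both nitrogens. N2 is the imine nitrogen: it bears an ethyl group and is joined to C7 by a double bond. N1 is joined to C7 by a single bond and bears a difluoromethyl group and an acetyl group. That acetyl group is the one that shifts, and C8 is its carbonyl carbon, carrying a methyl group and a doubly bonded oxygen. In the product the acetyl group is bonded to N2, beside the ethyl group. C7-N2 drops to a single bond and N1-C7 rises to a double bond, and N1 now bears the difluoromethyl group as its one substituent.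

Geometries from B3LYP-D3(BJ)/def2-SVP; on them electronic energies in the gas phase, barriers from the reactant at its lowest located minimum. From B3LYP-D3(BJ)/def2-SVP to B3LYP-D3(BJ)/def2-TZVP this step's barrier goes from 26.8 kcal/mol to 25.8 kcal/mol: by -1.0 kcal/mol. Of its class 76 steps are computed alike: for them that move has a median of +0.2 kcal/mol, and eight of ten lie between -0.5 kcal/mol and +1.0 kcal/mol: this step lies under the lower end of that span. The class's median move is small, +0.2 kcal/mol, so it is the allowance that counts; for a next step of this class computed alike, add the class's median to its barrier at B3LYP-D3(BJ)/def2-SVP and allow 0.8 kcal/mol either way for the barrier at B3LYP-D3(BJ)/def2-TZVP: it held in eight of ten or more of these steps. With nothing added this step's barriers at B3LYP-D3(BJ)/def2-SVP and at B3LYP-D3(BJ)/def2-TZVP lie 1.0 kcal/mol apart; once the median is added the distance is 1.2 kcal/mol (the sum: 27.0 kcal/mol): outside the allowance; for this one step adding the median widens the miss. The 76 steps counted do not include this step.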